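`C=[C:5](C/[C:9](O)=[CH:11]\N)[CH:6]=O>>C=[C:5]1C[C:9]1(O)[CH:11](N)[CH:6]=O` is the first reaction of this case, and `O=[CH:12][O:10]N[C:4](=O)[NH2:8]>>O=[C:4]1N[O:10]1.O=[CH:12][NH2:8]` is the second reaction. Do their two barriers keep their order and their distance from each other on the way from electronic energy to free energy?

The discussion begins with what the drawings show. The first reaction starts from a single open-chain molecule, `C=[C:5](C/[C:9](O)=[CH:11]\N)[CH:6]=O`. Its centre is C5, an alkene carbon with three neighbours: a terminal methylene group held by a double bond, the aldehyde carbon C6, and a saturated methylene carbon that links it to C9. C9 bears a hydroxyl group and is joined by a double bond to C11. C11 bears an amino group and one hydrogen. The molecule thus holds an unsaturated aldehyde at one end and an alkene with hydroxyl and amino substituents at the other, with one methylene carbon between them.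

Four bonds are touched. C9-C5 forms, and with the methylene link in place a ring closes. C6-C11 forms and C5-C6 breaks: the formyl group departs from C5 and arrives at C11 with its carbon-oxygen double bond and its hydrogen intact. C9-C11 drops to a single bond. At the transition state the reacting atoms C5, C6, C11 and C9 form a ring of four atoms. The product `C=[C:5]1C[C:9]1(O)[CH:11](N)[CH:6]=O` is again one molecule. It contains a three-membered ring of carbon atoms, absent at the start, and the terminal methylene group now stands on that ring through its double bond. C9 has become a saturated ring carbon that keeps its hydroxyl group. C11 has become a saturated carbon outside the ring, with the amino group, the formyl group and a hydrogen on it.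

The second reaction starts from `O=[CH:12][O:10]N[C:4](=O)[NH2:8]`, a urea in which one nitrogen carries a formyloxy group. C4 is the carbonyl carbon of the urea. On one side it holds N8, a free amino group; on the other side it holds a nitrogen with one hydrogen, and that nitrogen is bonded to O10. O10 is bonded in turn to C12, the carbon of a formyl group.

Here too four bonds are touched. N8-C12 forms and C12-O10 breaks: the formyl group passes from oxygen to nitrogen. C4-O10 forms and C4-N8 breaks: the carbonyl carbon exchanges its amino nitrogen for the oxygen that already sits on its other nitrogen, and a ring closes. At the transition state the reacting atoms C4, N8, C12 and O10 form a ring of four atoms. Two molecules stand at the end. One is `O=[C:4]1N[O:10]1`, a three-membered ring of one carbon, one nitrogen and one oxygen that keeps the carbonyl oxygen of the urea. The other is `O=[CH:12][NH2:8]`, formamide, built from the amino group and the formyl group of the reactant.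

Read side by side, the drawings have several features in common. In each a formyl group moves from one atom to another with its own double bond and hydrogen untouched. In each a three-membered ring is closed that the reactant lacks. They differ too. The atoms whose bonds change are all carbon in the first reaction; in the second reaction they are two carbons, a nitrogen and an oxygen. Two bonds form in each, but one bond breaks and one double bond drops to a single bond in the first reaction, whereas two bonds break in the second reaction. The first reactant holds two carbon-carbon double bonds, while the second reactant holds no carbon-carbon bond at all.

On the count of molecules and on the part of hydrogen, the second reaction turns one molecule into two, the first reaction one into one; in neither is a hydrogen among the atoms whose bonds form or break.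

The level is ωB97M-V/def2-TZVP on geometries from B3LYP-D3(BJ)/def2-SVP in the gas phase throughout; each barrier is counted from the minimum at the reactant end of the path. Temperature 298.15 K; zero-point and thermal terms from the frequencies at B3LYP-D3(BJ)/def2-SVP.

From electronic energy to free energy, the first reaction's barrier in kcal/mol reads 72.3, 70.7 (zero-point energy added), 70.0 (enthalpy), 71.7 (free energy, harmonic, 1 atm), 71.5 (free energy, low modes after Grimme, 1 M). From electronic energy to free energy, the second reaction's barrier in kcal/mol reads 68.8, 67.2 (zero-point energy added), 66.9 (enthalpy), 67.5 (free energy, harmonic, 1 atm), 67.6 (free energy, low modes after Grimme, 1 M).

The steps can now be taken one kind of energy at a time. For the zero-point term, adding zero-point energy moves the first reaction's barrier by -1.6 kcal/mol and the second's by -1.6 kcal/mol: about the same step in both. On the way out of the enthalpy, going from enthalpy to free energy (harmonic, 1 atm) moves the first reaction's barrier by +1.7 kcal/mol and the second reaction's by +0.6 kcal/mol: the first reaction's step is the higher by 1.1 kcal/mol.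

Where does each zero-point step stand among computed reactions of its own kind? Against that background, the first reaction's zero-point step, -1.6 kcal/mol, lies between the first and the last tenth of the 5,363 computed reactions in which one molecule stays one: median -2.2 kcal/mol, first and last tenth -3.9 kcal/mol and -0.9 kcal/mol. In turn, -1.6 kcal/mol is the second reaction's zero-point step; the 1,588 computed reactions in which one molecule ends as more have a median of -4.2 kcal/mol, with the first tenth at -6.1 kcal/mol and the last at -2.3 kcal/mol: it lies above the last.

A move of the standard state from 1 atm to 1 M changes neither free-energy barrier: one species goes in and one saddle point comes out in each reaction.

The opening question can now be taken up. From one end of the series to the other, counted as the first reaction's barrier less the second's, the gap is +3.5 kcal/mol in electronic energy and +3.9 kcal/mol in free energy (low modes after Grimme, 1 M): it has moved by less than 1.0 kcal/mol. As for pairs of this kind, the calculation finds that this pair's two zero-point steps are about the same; in 66 of 100 pairs of this kind the zero-point step is the lower for the reaction whose molecule ends as more.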